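In the step drawn as `COC(=O)C[C:8]#[N+:6][S-:1].COC[CH:7]=[CH2:9]>>COC[C@H:7]1[C:8](CC(=O)OC)=[N:6][S:1][CH2:9]1`, C8 carries a methylene group that leads on to a methyl ester, and S1 is the bare end of the chain through N6. On the other molecule, C7 carries a methoxymethyl group, and C9 is an unsubstituted methylene end. The step drawn here, read from left to right, is a 1,3-dipolar cycloaddition of a nitrile sulfide to an alkene. Partner A is `COC(=O)C[C:8]#[N+:6][S-:1]`, which bears S1, N6 and C8, and partner B is `[CH2:9]=[CH:7]COC`, which bears C7 and C9.

Two bonds form, C8-C7 and S1-C9. The product contains a five-membered ring that holds one sulfur, one nitrogen and three carbon atoms. C7-C9 drops to a single bond, and C8-N6, drawn triple in partner A, is drawn double in the product. By bond order is meant the Wiberg bond order in the IAO basis, by charge the IAO charge, at B3LYP-D3(BJ)/def2-SVP.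

From the structures one would expect the filled pi orbital of partner B to act mainly on an empty orbital of partner A concentrated on C8. That interaction should engage C8 with C7 early and strongly. S1 would make a slack, late contact with the terminal C9 because of its size and its long bonds. The forecaster concluded that C8-C7 would be further along than S1-C9 at the transition state. The forecaster reasoned that each distance at the transition state should reflect that imbalance, and it guessed a value for each. The forecaster judged partner A highly reactive and partner B small, and it guessed the barrier above the complex from that.

The next question is the geometry of the saddle point. The path runs in one stage. The optimised structure has C8-C7 at 2.25 Å and S1-C9 at 2.68 Å at the transition state. On the new carbon-carbon bond, the forecast of 2.25 Å for C8-C7 came out exactly right, which counts as a hit. The forecast of 2.65 Å for S1-C9 came out 0.03 Å too short, which counts as a hit. In the finished ring stand C8-C7 measuring 1.53 Å at the product end of the path and S1-C9 measuring 1.85 Å.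

How far has each new bond come at the saddle point? The bond order of C8-C7 at the transition state, 0.28, and that of S1-C9, 0.29, are about the same. In terms of progress, C8-C7 has made 29% of its change in bond order at the transition state, and S1-C9 has made 29% of its change in bond order. The pair shows a synchronicity of 0.99 at the transition state. The balance between the two new bonds is the next point: the blind forecast that C8-C7 would be further along than S1-C9 at the transition state does not hold: S1-C9 and C8-C7 are about equally far along at the transition state. The bonds drawn as multiple in the two partners stand at a bond order of 2.19 for C8-N6 at the transition state and a bond order of 1.64 for C7-C9. This is an early transition state.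

How high is the climb from the complex? The level is ωB97M-V/def2-TZVP//B3LYP-D3(BJ)/def2-SVP in the gas phase and the energies are given in electronic energy, unless something else is named; a barrier is counted from the complex of the two partners. The calculation gives a barrier of 14.6 kcal/mol in electronic energy above the complex of the two partners at ωB97M-V/def2-TZVP//B3LYP-D3(BJ)/def2-SVP in the gas phase. For the height of that climb, the blind forecast of 12.0 kcal/mol for the barrier in electronic energy above the complex of the two partners at ωB97M-V/def2-TZVP//B3LYP-D3(BJ)/def2-SVP in the gas phase came out 2.6 kcal/mol too low. What does it cost to bend each partner into its shape at the saddle point? The electronic distortion energy of partner B at B3LYP-D3(BJ)/def2-SVP in the gas phase, 8.6 kcal/mol, is smaller than that of partner A, 17.0 kcal/mol. Set against both stands an electronic interaction energy of -25.9 kcal/mol between the two distorted partners at the transition state at B3LYP-D3(BJ)/def2-SVP in the gas phase. Beyond the saddle point the path ends in the ring, with a reaction energy in electronic energy between the minima at the two ends of the path at ωB97M-V/def2-TZVP//B3LYP-D3(BJ)/def2-SVP in the gas phase that comes to -44.5 kcal/mol.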